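The bonds to make and break, labelled on their atoms: `C[C:8](C)([OH:4])[CH2:1][C:5](=O)O>>C[C:8](C)=[CH2:1].O=[C:5](O)[OH:4]`. In this step, as in every member of its class, a carbon-oxygen bond forms, a carbon-carbon bond breaks, a carbon-oxygen bond breaks and a carbon-carbon single bond becomes a double bond; the members are steps that start from one molecule, all from two public data sets and recomputed here. The class takes in which changing bonds share an atom and leaves out all else in a structure; in size the members go up to 10 non-hydrogen atoms.

C5-O4 has to be made, and C1-C5 and C8-O4 have to be broken. The reactant is a single molecule, a hydroxy acid with a chain of three carbons, C8, C1 and C5, that carries oxygen at both ends. C8 is a tertiary carbon: it bears two methyl groups, the hydroxyl oxygen O4 and the methylene carbon C1. C1 bears two hydrogens and stands between C8 and C5. C5 is the carbon of the carboxylic acid group, with a carbonyl oxygen and a hydroxyl group of its own next to its bond to C1. O4 keeps its hydrogen as it passes from C8 to C5. At the saddle point the reacting atoms C8, O4, C5 and C1 form a ring of four atoms. The one molecule comes apart into two. In isobutene, C8-C1 rises to a double bond, and C1 is now a methylene end. In carbonic acid, C5 now bears O4 as its third oxygen.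

Counted from the minimum at the reactant end of the path: electronic energies, gas phase, geometries from B3LYP-D3(BJ)/def2-SVP throughout. This step's barrier reads 65.8 kcal/mol at B3LYP/def2-SVP and 65.6 kcal/mol at B3LYP-D3(BJ)/def2-SVP, a move by -0.2 kcal/mol. Eight of ten of the 343 steps of its class computed alike show a move between -0.8 kcal/mol and +0.4 kcal/mol, with a median of -0.1 kcal/mol: this step lies inside that span. In the median the class hardly moves, by -0.1 kcal/mol: what matters is the allowance; for a next step of this class computed alike, add the class's median to its barrier at B3LYP/def2-SVP and allow 0.7 kcal/mol either way for the barrier at B3LYP-D3(BJ)/def2-SVP: eight of ten or more of the counted steps lay inside. This step's own barriers, 65.8 kcal/mol at B3LYP/def2-SVP and 65.6 kcal/mol at B3LYP-D3(BJ)/def2-SVP, differ by 0.2 kcal/mol; the class's median added gives a sum of 65.7 kcal/mol, 0.1 kcal/mol away: within the allowance. This step belongs to the 343 steps counted.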